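`C[C:2]1(C)[C:7](=O)[O:8][C@@H:5]1C1OCCO1>>C[C:2](C)=[CH:5]C1OCCO1.O=[C:7]=[O:8]`

`C[C:2]1(C)[C:7](=O)[O:8][C@@H:5]1c1ccoc1>>C[C:2](C)=[CH:5]c1ccoc1.O=[C:7]=[O:8]`

The two reactions drawn here belong to one class: read from left to right, each is a loss of carbon dioxide from a beta-lactone ([2+2] cycloreversion to an alkene).

Both the 1,3-dioxolan-2-yl member and the 3-furyl member start from a four-membered lactone ring that carries two methyl groups on one of its carbons. That carbon is C2. It is bonded to the carbonyl carbon C7, C7 to the ring oxygen O8, O8 to C5, and C5 back to C2. In both reactions C2-C7 breaks and C5-O8 breaks. C2-C5 rises to a double bond, and O8-C7 rises to a double bond. The one group that is changed stands on C5, beside a hydrogen, and C5 is an atom that loses a bond. In the 1,3-dioxolan-2-yl member this group is a saturated five-membered ring with two oxygens, attached through the carbon between them. In the 3-furyl member it is a furan ring, attached through a carbon that has no bond to the furan oxygen. Each reaction gives two products. One is an alkene with two methyl groups on C2 and the changed group and a hydrogen on C5. The other is carbon dioxide, made up of C7, O8 and the carbonyl oxygen.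

Both members' barriers are counted from the reactant at its lowest located minimum; every barrier below is an electronic energy in the gas phase; no structure is optimised anew for either level: the geometries are those of B3LYP-D3(BJ)/def2-SVP; a gap is called only where it is larger than 1.0 kcal/mol.

At B3LYP-D3(BJ)/def2-SVP the calculation gives 38.9 kcal/mol for the 1,3-dioxolan-2-yl member and 32.6 kcal/mol for the 3-furyl member; the gap is 6.3 kcal/mol, and the lower barrier is the 3-furyl member's.

At ωB97M-V/def2-TZVP one finds a barrier of 44.0 kcal/mol for the 1,3-dioxolan-2-yl member and of 39.4 kcal/mol for the 3-furyl member: the 3-furyl member has the lower one, by 4.6 kcal/mol.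

From B3LYP-D3(BJ)/def2-SVP to ωB97M-V/def2-TZVP the 1,3-dioxolan-2-yl member's barrier moves by +5.1 kcal/mol and the 3-furyl member's by +6.8 kcal/mol; with its sign, as the 3-furyl member's barrier less the 1,3-dioxolan-2-yl member's, the gap reads -6.3 kcal/mol and then -4.6 kcal/mol: a move of 1.7 kcal/mol.

With 196 pairs of 106 reactions of this class counted, barriers move by 6.1 kcal/mol in the median, gaps by 0.8 kcal/mol, each taken without its sign; in eight of ten pairs the gap moves by 2.0 kcal/mol at most; the order that is called at B3LYP-D3(BJ)/def2-SVP, in 151 pairs, stands at ωB97M-V/def2-TZVP in 119, is turned round in 4 and is too close to call in 28; this pair is one of those counted.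

Where a further pair of the class comes in, what the gap is at B3LYP-D3(BJ)/def2-SVP serves as the estimate at ωB97M-V/def2-TZVP, and 2.0 kcal/mol is what eight of ten keep within; against a gap's 0.8 kcal/mol, a barrier's own median move is 6.1 kcal/mol: twice as much or more; these numbers leave aside how near either level comes to the truth.

This pair's own move of the gap, 1.7 kcal/mol, lies within the 2.0 kcal/mol of eight in ten; the 3-furyl member has the lower barrier at B3LYP-D3(BJ)/def2-SVP and at ωB97M-V/def2-TZVP alike: the order holds.

How often such an estimate holds was counted on some computed cases of the class; for further cases it may hold less often.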